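What barrier does the step `F/[CH:7]=[CH:2]/[CH:9]=[CH2:6].Fc1c(F)c(F)c(C[CH:8]=[O:1])c(F)c1F>>Fc1c(F)c(F)c(C[C@@H:8]2[C@H:7](F)[CH:2]=[CH:9][CH2:6][O:1]2)c(F)c1F` have at each level of theory, when the geometries stay those of a single level?

C7-C8 forms, joining the fluorine-bearing end of `[CH2:6]=[CH:9]/[CH:2]=[CH:7]/F` to the carbonyl carbon of `[O:1]=[CH:8]Cc1c(F)c(F)c(F)c(F)c1F`, and C6-O1 forms, joining the methylene end of the same molecule to the carbonyl oxygen. No bond breaks outright. C7-C2 drops to a single bond, C9-C6 drops to a single bond and C8-O1 drops to a single bond, while C2-C9 rises to a double bond. The drawn product is `Fc1c(F)c(F)c(C[C@H]2OCC=C[C@H]2F)c(F)c1F`. As drawn, from left to right, this step is a hetero-Diels-Alder reaction of a diene with a heterodienophile.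

The saddle point and the minima on both sides were optimised at B3LYP-D3(BJ)/def2-SVP, and every other level is a single point on those geometries. At the saddle point the reacting atoms form a ring of six atoms, and the transition state is endo. How high is the barrier at each level, what reaction energy belongs to each level, and how far does each barrier lie from the one at the geometry's own level?

The level is B3LYP-D3(BJ)/def2-SVP in the gas phase, the energies are given in electronic energy and a barrier is counted from the separated molecules, unless something else is named. The geometry's own level gives a barrier of 18.2 kcal/mol at B3LYP-D3(BJ)/def2-SVP in the gas phase, in electronic energy, above the separated molecules. A change of basis set alone leads to a barrier of 17.0 kcal/mol at B3LYP-D3(BJ)/6-31G(d)//B3LYP-D3(BJ)/def2-SVP in the gas phase, in electronic energy, above the separated molecules. Three single points then share one functional and differ in basis set. The first of them comes to a barrier of 20.0 kcal/mol at M06-2X/6-31G(d)//B3LYP-D3(BJ)/def2-SVP in the gas phase, in electronic energy, above the separated molecules. The second comes to a barrier of 22.9 kcal/mol at M06-2X/6-311+G(d,p)//B3LYP-D3(BJ)/def2-SVP in the gas phase, in electronic energy, above the separated molecules. The third comes to a barrier of 24.8 kcal/mol at M06-2X/def2-TZVP//B3LYP-D3(BJ)/def2-SVP in the gas phase, in electronic energy, above the separated molecules. The remaining single point stands at a barrier of 24.5 kcal/mol at ωB97X-D/6-311+G(d,p)//B3LYP-D3(BJ)/def2-SVP in the gas phase, in electronic energy, above the separated molecules.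

Now the reaction energies, in the same sequence of levels. The geometry's own level has a reaction energy of -27.8 kcal/mol at B3LYP-D3(BJ)/def2-SVP in the gas phase, in electronic energy, between the separate, relaxed molecules of the two sides. The change of basis set brings a reaction energy of -28.7 kcal/mol at B3LYP-D3(BJ)/6-31G(d)//B3LYP-D3(BJ)/def2-SVP in the gas phase, in electronic energy, between the separate, relaxed molecules of the two sides. The three single points that share one functional have a reaction energy of -34.9 kcal/mol at M06-2X/6-31G(d)//B3LYP-D3(BJ)/def2-SVP in the gas phase, in electronic energy, between the separate, relaxed molecules of the two sides, then a reaction energy of -29.8 kcal/mol at M06-2X/6-311+G(d,p)//B3LYP-D3(BJ)/def2-SVP in the gas phase, in electronic energy, between the separate, relaxed molecules of the two sides, then a reaction energy of -28.2 kcal/mol at M06-2X/def2-TZVP//B3LYP-D3(BJ)/def2-SVP in the gas phase, in electronic energy, between the separate, relaxed molecules of the two sides. The remaining single point has a reaction energy of -27.6 kcal/mol at ωB97X-D/6-311+G(d,p)//B3LYP-D3(BJ)/def2-SVP in the gas phase, in electronic energy, between the separate, relaxed molecules of the two sides.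

Each barrier can now be set beside the one at the geometry's own level. For the change of basis set, from B3LYP-D3(BJ)/def2-SVP to B3LYP-D3(BJ)/6-31G(d)//B3LYP-D3(BJ)/def2-SVP the barrier, counted from the separated molecules, falls by 1.2 kcal/mol; both barriers are in electronic energy in the gas phase. Among the three single points with one functional, from B3LYP-D3(BJ)/def2-SVP to M06-2X/6-31G(d)//B3LYP-D3(BJ)/def2-SVP the barrier, counted from the separated molecules, rises by 1.8 kcal/mol; both barriers are in electronic energy in the gas phase. For the second of these, from B3LYP-D3(BJ)/def2-SVP to M06-2X/6-311+G(d,p)//B3LYP-D3(BJ)/def2-SVP the barrier, counted from the separated molecules, rises by 4.7 kcal/mol; both barriers are in electronic energy in the gas phase. For the third, from B3LYP-D3(BJ)/def2-SVP to M06-2X/def2-TZVP//B3LYP-D3(BJ)/def2-SVP the barrier, counted from the separated molecules, rises by 6.6 kcal/mol; both barriers are in electronic energy in the gas phase. For the remaining single point, from B3LYP-D3(BJ)/def2-SVP to ωB97X-D/6-311+G(d,p)//B3LYP-D3(BJ)/def2-SVP the barrier, counted from the separated molecules, rises by 6.3 kcal/mol; both barriers are in electronic energy in the gas phase.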